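Student's question: here is the step, `[C@@H]1([C@]2(C(=O)/C(CN(C(=O)[CH:4]=[CH2:8])C2)=C/c2ccccc2F)[C@]2(c3c(cccc3)NC2=O)N(C1)C)c1c(F)cccc1.C1C[CH:7]CCC1>>c1(/C=C2/C(=O)[C@@]3([C@]4(N(C)C[C@H]3c3ccccc3F)C(=O)Nc3c4cccc3)CN(C(=O)[CH:4][CH2:8][CH:7]3CCCCC3)C2)ccccc1F`; what has to change around C8, and what is the barrier?

Tutor: C8-C7 has to form. C8 is the methylene carbon of the terminal alkene in the substrate, and C7 is the radical carbon of the cyclohexyl radical. As drawn, no bond has to break, but C8-C4 becomes single. What happens here is an addition of a carbon radical at the methylene end of an alkene that bears a carbonyl group.

Now look at the neighbours of the reacting atoms. C8 carries two hydrogens, and C4 is its only carbon neighbour. C4 carries one hydrogen and the carbonyl carbon of an amide group, whose nitrogen belongs to a six-membered ring. C7 carries one hydrogen and belongs to a six-membered ring of its own. In the product, C4 is the radical carbon, beside that carbonyl group, and C7 is bonded to C8. The substrate also holds another carbon-carbon double bond, bearing a fluorophenyl group, and as drawn that bond is untouched.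

Two questions arise at the saddle point. How close are C8 and C7 there? And how long is C8-C4?

The optimised transition state has a C8-C7 length of 2.32 Å in the transition structure, set beside C8-C7 of length 1.55 Å at the end of the path. For the alkene bond, the computed structures give C8-C4 at 1.33 Å at the start of the path, a C8-C4 distance of 1.35 Å in the transition structure and a C8-C4 distance of 1.48 Å at the product end of the path.

That leaves the energies: how high does the barrier lie, and where does the step come out? For these numbers, energies are gas-phase electronic energy, measured from the two partners' complex. A neural network potential named OrbMol v2 provided the energies and coordinates. In the calculation, this step has a barrier that comes to 4.2 kcal/mol. The step as a whole comes out with a reaction energy of -25.5 kcal/mol from one end of the path to the other. One conformer and arrangement of the partners was followed, and a lower one is not ruled out. The potential approximates ωB97M-V/def2-TZVPD.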